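`COC(=O)C[C:2]([C-:6](C#N)[N+:7](C)=[CH2:8])=[O:4]`

Notes to self, straight from the drawing: C6 carries the formal negative charge and bears a cyano group, N7 beside it carries the formal positive charge and bears a methyl group, and C2 on the other side of C6 is a carbonyl carbon with a methylene that leads on to a methyl ester: `COC(=O)C[C:2]([C-:6](C#N)[N+:7](C)=[CH2:8])=[O:4]>>COC(=O)C[C:2]1=[C:6](C#N)[N:7](C)[CH2:8][O:4]1`. The step drawn here, read from left to right, is a ring closure of an acyl azomethine ylide to a 4-oxazoline. The reactant is a single open chain. C8 is a methylene end, double-bonded to N7. O4 is the carbonyl oxygen, double-bonded to C2 and uncharged as drawn. The one new bond is C8-O4, which forms between the two ends of the chain O4, C2, C6, N7, C8. N7-C8 drops to a single bond, C2-O4 drops to a single bond, and C6-C2 rises to a double bond. The product is a five-membered ring with no formal charges, and its double bond lies between C2 and C6. C8 now bears both N7 and O4 as a ring methylene, and O4 is a ring ether oxygen on C2.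

Both barriers are electronic energies in the gas phase, counted from the reactant at its lowest located minimum, on geometries from B3LYP-D3(BJ)/def2-SVP. Between B3LYP/def2-SVP and B3LYP-D3(BJ)/def2-SVP this step's barrier moves by +0.5 kcal/mol: from 8.7 kcal/mol to 9.2 kcal/mol. The moves of 55 steps computed alike in its class have the median -0.1 kcal/mol; eight of ten moves range from -0.8 kcal/mol to +0.4 kcal/mol: this step lies over the upper end of that span. At -0.1 kcal/mol the class's median move adds little, so the allowance matters most; for a next step computed alike expect the barrier at B3LYP-D3(BJ)/def2-SVP within 0.7 kcal/mol of its barrier at B3LYP/def2-SVP plus the class's median: in eight of ten cases or more a counted step stayed within the allowance. By themselves this step's two barriers differ by 0.5 kcal/mol; the sum with the median, 8.6 kcal/mol, is 0.6 kcal/mol off, within the allowance; for this one step adding the median widens the miss; the allowance is the greater distance from the median to an end of the span, so a step past the end nearer the median may still lie within it. This step belongs to the 55 steps counted.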